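`[CH:7]#[N+:4][O-:1].C[CH:3]=[S:6]`

Look at one carbon, C3: in one reaction it carries a hydrogen, in the other a methyl group, and that is the whole change between the two structures. Here is the methyl member, `[CH:7]#[N+:4][O-:1].C[CH:3]=[S:6]>>C[C@@H:3]1[O:1][N:4]=[CH:7][S:6]1`, and here is the hydrogen member, `[CH:7]#[N+:4][O-:1].[CH2:3]=[S:6]>>[CH:7]1=[N:4][O:1][CH2:3][S:6]1`.

What can you read off the drawings? In both members, `[CH:7]#[N+:4][O-:1]` adds across the double bond between C3 and S6. C7-S6 and O1-C3 form, and the product is a ring of five atoms. S6-C3 drops to a single bond, and C7-N4 goes from a triple to a double bond as drawn. Where does the varied group sit? Directly on C3, an atom that gains a bond, O1-C3.

That leaves you with some open questions. What happens to the barrier? What happens at C3 and at the other reacting atoms by the transition state? And where does the step end?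

A word on the energies: barriers are counted from the separated molecules; unless something else is named they are given in electronic energy, in the gas phase, at ωB97M-V/def2-TZVP//B3LYP-D3(BJ)/def2-SVP. Take the barrier now. In the calculation, going from the hydrogen member to the methyl member raises the barrier in electronic energy above the separated molecules at ωB97M-V/def2-TZVP//B3LYP-D3(BJ)/def2-SVP in the gas phase by 1.6 kcal/mol, from 3.4 kcal/mol to 5.0 kcal/mol.

Turn next to the transition states, and note that the bond orders are of Wiberg's kind, in the IAO basis and the charges are IAO charges, at B3LYP-D3(BJ)/def2-SVP. Start with the atom that carries the group. What charge sits on C3? The charge on C3 at the transition state of the methyl member, -0.16 e, is more positive than that at the transition state of the hydrogen member, -0.33 e. And at the other end of that forming bond? The hydrogen member has O1 with a charge of -0.28 e at the transition state of the hydrogen member, and the methyl member has O1 with a charge of -0.30 e at the transition state of the methyl member.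

Now move to the second forming bond, C7-S6, and look at its sulfur end. The charge on S6 at the transition state of the hydrogen member, -0.02 e, is more positive than that at the transition state of the methyl member, -0.05 e.

How do the two members compare in the progress of their bonds? The two members are about the same in the mean share of their change in bond order that the two forming bonds have made, the charge on C7 and the synchronicity, all at the transition state. And where on the path do the transition states stand? In the calculation, the transition state is early in both members.

Where does the step end? The reaction energy in electronic energy between the separate, relaxed molecules of the two sides at ωB97M-V/def2-TZVP//B3LYP-D3(BJ)/def2-SVP in the gas phase for the methyl member, -48.6 kcal/mol, is higher than that for the hydrogen member, -49.9 kcal/mol.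

You can set one more comparison beside the barriers you met above: the barrier in electronic energy above the separated molecules at B3LYP-D3(BJ)/def2-SVP in the gas phase for the methyl member, 1.4 kcal/mol, is higher than that for the hydrogen member, 0.1 kcal/mol.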